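`C1C[C:5](=[CH2:6])[C:8]1=[CH2:2].CC(=O)OC[CH:9]=[O:4]`

Draw the two aldehydes and the difference sits right on the carbonyl carbon, C9: `CC(=O)OC[CH:9]=[O:4]` has an acetoxymethyl group there and `[O:4]=[CH:9]C1CCC1` has a cyclobutyl group. Next to C9 stands a methylene bearing an ester oxygen in the first, and a carbon of a four-membered ring in the second. Both aldehydes meet the same diene, `[CH2:2]=[C:8]1CC[C:5]1=[CH2:6]`, whose methylene ends C2 and C6 hang on a four-membered ring. For the acetoxymethyl member the step is drawn `C1C[C:5](=[CH2:6])[C:8]1=[CH2:2].CC(=O)OC[CH:9]=[O:4]>>CC(=O)OC[C@@H:9]1[CH2:2][C:8]2=[C:5](CC2)[CH2:6][O:4]1`. Two bonds form, C2-C9 and C6-O4. In the same step C9-O4, C2-C8 and C5-C6 drop to single bonds and C8-C5 rises to a double bond. The changed group therefore stands on an atom that gains a bond.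

The forecaster reasoned that the ester oxygen would pull electron density away from the carbonyl and make the acetoxymethyl aldehyde a better acceptor. It expected the cyclobutyl ring to act as a weak donor and to stand in the way of the forming carbon-carbon bond. The forecaster concluded that the acetoxymethyl member would have the lower barrier, and it guessed a size for the gap.

Energies are given in electronic energy at ωB97M-V/def2-TZVP//B3LYP-D3(BJ)/def2-SVP in the gas phase and a barrier is counted from the separated molecules, unless something else is named. The blind forecast that the acetoxymethyl member would have the lower barrier holds: the barrier in electronic energy above the separated molecules at ωB97M-V/def2-TZVP//B3LYP-D3(BJ)/def2-SVP in the gas phase for the cyclobutyl member, 24.9 kcal/mol, is higher than that for the acetoxymethyl member, 23.5 kcal/mol. On the size of the difference, the blind forecast of 2.5 kcal/mol for the gap by which the acetoxymethyl member would lie below the other, both barriers taken in electronic energy above the separated molecules at ωB97M-V/def2-TZVP//B3LYP-D3(BJ)/def2-SVP in the gas phase, came out 1.1 kcal/mol too large, which counts as a hit. In the calculation, the barrier in electronic energy above the separated molecules at ωB97M-V/def2-TZVP//B3LYP-D3(BJ)/def2-SVP in the gas phase of the cyclobutyl member lies 1.4 kcal/mol above that of the acetoxymethyl member.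

Next come the two transition states. By bond order is meant the Wiberg bond order in the IAO basis, by charge the IAO charge, at B3LYP-D3(BJ)/def2-SVP. The bond to ask about is C2-C9, at the carbon that carries the change, and then C6-O4. The two members are about the same in the share of its change in bond order that C2-C9 has made, the share of its change in bond order that C6-O4 has made, the charge on C2, the charge on C6, the charge on C9 and the charge on O4, all at the transition state. Within the acetoxymethyl member, C2-C9 is further along than C6-O4 at the transition state of the acetoxymethyl member. As for the place on the path, the transition state is central in both members. Where the step ends, the reaction energy in electronic energy between the separate, relaxed molecules of the two sides at ωB97M-V/def2-TZVP//B3LYP-D3(BJ)/def2-SVP in the gas phase for the acetoxymethyl member, -24.2 kcal/mol, and that for the cyclobutyl member, -24.1 kcal/mol, are about the same. For a second look at the barriers, the barrier in electronic energy above the separated molecules at B3LYP-D3(BJ)/def2-SVP in the gas phase for the acetoxymethyl member, 16.9 kcal/mol, is lower than that for the cyclobutyl member, 19.6 kcal/mol.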